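Which bonds have to change in `C[C:2](C)=[N+:5](C1CC1)[B-:8](F)(F)[CH2:1][CH:7]=[CH2:3]>>C[C:2](C)([CH2:3][CH:7]=[CH2:1])[N:5](C1CC1)[B:8](F)F`, and how high is the barrier of this step?

C3-C2 has to form and C1-B8 has to break. As drawn, from left to right, this step is a transfer of the allyl group from boron to the imine carbon within the adduct of an allylborane with an imine, over a ring of six, giving an aminoborane. In the reactant, B8 carries two fluorine atoms, N5 and the methylene carbon C1, and it bears the formal negative charge. N5 bears the formal positive charge; it is double-bonded to C2 and also holds a cyclopropyl group through one of that ring's three carbons. C2 carries two methyl groups. The allyl chain runs from C1 through the methine carbon C7 to the terminal methylene carbon C3, with its double bond between C7 and C3. On the way to the product, C3-C7 drops to a single bond, C7-C1 rises to a double bond and N5-C2 drops to a single bond. In the product, C2 is bonded to C3, N5 and the two methyl carbons, and C1 is the terminal methylene carbon of the allyl chain. Neither B8 nor N5 bears a formal charge in the product, and B8 has three neighbours: the two fluorine atoms and N5.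

Nothing was optimised in a solvent model: the gas-phase geometries are kept, and the energy in such a model is computed on them as they are; one level serves throughout, B3LYP-D3(BJ)/def2-SVP, and the energies are electronic; every barrier is taken from the reactant at its lowest located minimum. The path computed for this step runs through the boat saddle point, though the chair is lower in energy. This step has a barrier of 16.9 kcal/mol in the gas phase and one of 20.6 kcal/mol in a conductor-like polarizable continuum model of acetonitrile, and the shift is +3.7 kcal/mol. Taking the 81 counted steps of the class together, the shift of the barrier has +2.1 kcal/mol as its median and +0.9 kcal/mol to +3.2 kcal/mol as the span of eight in ten; this step, itself counted, lies above that span. When a further step of the class is taken up, add 2.1 kcal/mol to the value in the gas phase, and the result estimates that step's barrier in the conductor-like model of acetonitrile; the margin on that is 1.2 kcal/mol (so far does the span reach from its median); that margin is on the change of medium alone; more than half of the median shift is margin here (1.2 kcal/mol of 2.1 kcal/mol): the direction carries to a further step, the size much less so. Worked through for this step, 16.9 kcal/mol plus 2.1 kcal/mol equals 19.0 kcal/mol; in the conductor-like model of acetonitrile the calculation finds 20.6 kcal/mol, and that leaves 1.6 kcal/mol, outside the margin; had nothing been added, 3.7 kcal/mol would lie between the two.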